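How high is the barrier to rotation in each of the structures set for this question? The origin of the energies and structures is OrbMol v2, a neural network potential. An answer starts at the bond that turns, moves to the atoms flanking it, and ends with the groups further out.

Begin with `CSc1c2c(=O)[nH]c(C)[n:8][c:7]2[n:4](-[c:2]2[c:1](Cl)ccc[c:3]2[Cl:5])[n:6]1`, molecule A, in which N4 of a pyrazole ring fused to a pyrimidinone joins C2 of a phenyl ring. A methylsulfanyl group sits on the pyrazole, and the pyrimidinone half holds a carbonyl group and a methyl group. Of the four atoms beside the axis of molecule A, C7 belongs to a fused ring, N6 is bare, C1 bears a chlorine and C3 bears a chlorine. Next comes `CC(C)c1cccc(C(C)C)c1NC(=O)[NH:9][c:15]1nc2cccc[c:11]2[n:12]1-[c:10]1[c:13]([Cl:16])ccc[c:14]1Cl`, molecule B, where N12 of a benzimidazole carries the phenyl ring at C10, and a urea on C15 leads out to a further phenyl ring with isopropyl groups. Around N12-C10 of molecule B, C14 bears a chlorine, C13 bears a chlorine, C15 bears a nitrogen substituent and C11 belongs to a fused ring. Last comes `Cc1ncc2c(n1)n[c:22](/N=C/N(C)C)[c:18](-[c:21]1[c:23](Cl)ccc[c:24]1[Cl:20])[cH:17]2`, molecule C, where C18 of a pyridine ring fused to a methylpyrimidine carries the phenyl ring at C21, and C22 holds an amidine chain ending in a dimethylamino group. Next to the axis of molecule C, C24 bears a chlorine, C23 bears a chlorine, C22 bears a nitrogen substituent and C17 bears a hydrogen. Molecule A and molecule B hang the phenyl ring on a ring nitrogen of a fused system, whereas molecule C hangs it on a ring carbon. Each shows a turn about the bond that joins two aromatic rings, through the flat form. How do the barriers rank?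

Numbers mean gas-phase electronic energy, counted from the first minimum. The search finds a saddle point 29.8 kcal/mol above the start for molecule A and a climb of 35.6 kcal/mol to the saddle point for molecule C. The remaining profile gives a barrier of 45.0 kcal/mol for molecule B. Each barrier comes from one starting conformer only.

Now follow each turn to its top, beginning with molecule A. The twist of one ring against the other of molecule A is about 80° in the starting form, 6° at the top of the barrier and about 80° in the final form. At the top of the barrier C7 of molecule A faces C3 and N6 faces C1. On the edge where C7 of molecule A faces C3, the closest contact at the top of the barrier is N8···Cl5 at 2.80 Å. The potential aims to copy ωB97M-V with def2-TZVPD.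

Molecule B comes next, with the benzimidazole as the partner of the phenyl ring. The angle between the two ring planes of molecule B goes from about 70° in the starting form to 3° at the top of the barrier and to about 70° in the final form. At the top of the barrier C15 of molecule B faces C13 and C11 faces C14. On the edge where C15 of molecule B faces C13, the closest contact at the top of the barrier is N9···Cl16 at 2.78 Å. Each molecule has a single located transition state here, and more may exist.

Molecule C ends the walk, and its partner ring is the pyridine. The twist about C21-C18 of molecule C moves from about 85° through 13° at the top of the barrier to about 80°. At the top of the barrier C24 of molecule C faces C17 and C23 faces C22. On the edge where C24 of molecule C faces C17, the closest contact at the top of the barrier is Cl20···H17 at 2.34 Å.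

Start and end remain to be compared. End minus start of molecule A is 0.0 kcal/mol, too little to call one the lower. The end minus the start of molecule B comes to 0.0 kcal/mol, and the two count as level. End minus start of molecule C comes to 0.0 kcal/mol, and the two count as level.

The ranking asked for at the outset can now be stated. The barriers rise in the order molecule A, molecule C, molecule B. Any reading of that order has to keep the outer groups in view. The molecules differ in more than the groups beside the axis.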